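The question is which bonds change in the step `C/[N:8]=[CH:5]/[CH:1]=[CH:4]\[O:3][Si:9](C)(C)C1CC1>>C[N:8](/[CH:5]=[CH:1]\[CH:4]=[O:3])[Si:9](C)(C)C1CC1` and what sits at its reacting atoms. Si9 carries two methyl groups and a cyclopropyl group and is bonded to O3, while N8 carries a methyl group and is joined to C5 by a double bond. The step drawn here, read from left to right, is a 1,5-shift of a silyl group from oxygen to nitrogen. The reactant is an open chain that runs N8, C5, C1, C4, O3, with an imine at the N8 end and a silyl enol ether at the O3 end, whose carbon-carbon double bond is C1-C4. C5, C1 and C4 each carry one hydrogen. Both molecules are neutral, with no formal charge on any atom. The product is an aldehyde at the C4 end and an enamine at the N8 end, and its nitrogen N8 has three single bonds, to the methyl group, to C5 and to Si9. N8-Si9 is the new bond, and O3-Si9 is lost, which leaves O3 bonded to C4 alone. N8-C5 drops to a single bond, C5-C1 rises to a double bond, C1-C4 drops to a single bond, and C4-O3 rises to a double bond. The geometries come from B3LYP-D3(BJ)/def2-SVP and stay the same at both levels; each reaction energy is taken between the reactant and the product, each at its lowest located minimum; all energies are electronic energies in the gas phase. For this step the calculation gives a reaction energy of 5.5 kcal/mol at M06-2X/def2-TZVP and of 4.8 kcal/mol at ωB97M-V/def2-TZVP; the shift is -0.7 kcal/mol. Within the class, over 66 counted steps, shifts run from -2.1 kcal/mol to -0.7 kcal/mol in eight cases of ten, with a median of -1.4 kcal/mol; among those counted, this step lies at the upper end of that span. For a further step in this class, take 1.4 kcal/mol off the value at M06-2X/def2-TZVP, and the result estimates that step's reaction energy at ωB97M-V/def2-TZVP, with a margin of 0.7 kcal/mol, as far as that span reaches from the median; what the margin covers is the shift's spread among the counted steps, not the error of either level. Applied to this step, the rule turns 5.5 kcal/mol into 4.1 kcal/mol (less 1.4 kcal/mol), where ωB97M-V/def2-TZVP gives 4.8 kcal/mol; the difference, 0.7 kcal/mol, is inside the margin.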